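`[NH-:6][O:3][CH:5]=[NH2+:9].[CH:1]#[CH:4]`

Two bonds have to be made: N6-C4 forms and C5-C1 forms. No bond is broken outright. The partners are `[NH-:6][O:3][CH:5]=[NH2+:9]`, in which N6 carries a formal negative charge and N9 a formal positive one, and ethyne, `[CH:1]#[CH:4]`. In the first molecule N6 is joined to O3, O3 to C5, and C5 to N9 by a double bond as drawn. The two carbons of ethyne attach to the ends of the chain N6, O3, C5, so a ring closes. C4-C1 drops to a double bond, and C5-N9 drops to a single bond, which leaves N9 as an amino group on C5. The product `[NH2:9][CH:5]1[CH:1]=[CH:4][NH:6][O:3]1` bears no formal charges. At the saddle point the reacting atoms C1, C4, N6, O3 and C5 form a ring of five atoms.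

How high is the climb from the two free molecules to this saddle point, and how does the number move when the level of theory is changed? For the figures below, energies are given in electronic energy at B3LYP-D3(BJ)/def2-SVP in the gas phase, unless something else is named, and a barrier is counted from the separated molecules. The saddle point and the minima on both sides were optimised at B3LYP-D3(BJ)/def2-SVP, and every other level is a single point on those geometries. The geometry's own level yields a 1.9 kcal/mol barrier in electronic energy above the separated molecules at B3LYP-D3(BJ)/def2-SVP in the gas phase. What remains of this value at the next level by name? The single points there return a 6.4 kcal/mol barrier in electronic energy above the separated molecules at B3LYP/def2-SVP//B3LYP-D3(BJ)/def2-SVP in the gas phase. As for the shift, set against B3LYP-D3(BJ)/def2-SVP, B3LYP/def2-SVP//B3LYP-D3(BJ)/def2-SVP raises the barrier, counted from the separated molecules, by 4.5 kcal/mol, both in electronic energy in the gas phase. What does the remaining level give? The computed result is a 7.5 kcal/mol barrier in electronic energy above the separated molecules at ωB97M-V/def2-TZVP//B3LYP-D3(BJ)/def2-SVP in the gas phase. Here, set against B3LYP-D3(BJ)/def2-SVP, ωB97M-V/def2-TZVP//B3LYP-D3(BJ)/def2-SVP raises the barrier, counted from the separated molecules, by 5.6 kcal/mol, both in electronic energy in the gas phase.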